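How far does the barrier of this step differ between two kinds of calculation on one set of geometries, does the step go with its class, and what is to be allowed for on a next step of the class? In `C/[CH:7]=[C:4](\N)[NH:2][CH:5](O)[CH3:3]>>C[CH:7](/[C:4](N)=[NH+:2]\[CH-:5]O)[CH3:3]`, the methyl group C3 sits on C5 beside a hydroxyl group, and C7 carries a further methyl group. The steps of one class all share one pattern of changing bonds between the same elements; in this step a carbon-carbon bond forms, a carbon-carbon bond breaks, a carbon-nitrogen single bond becomes a double bond and a carbon-carbon double bond becomes a single bond; the members are steps that start from one molecule, taken from a public data set and computed anew. In the steps of one class the same bonds change and the same ones share an atom; the members have at most 9 non-hydrogen atoms. The reactant is a neutral open chain. C7 carries one hydrogen and is doubly bonded to C4; C4 bears an amino group and is linked through N2, which has one hydrogen, to C5, which also has one hydrogen. C5-C3 breaks and C3-C7 forms, so the methyl group passes from C5 to C7 across the chain of atoms C7, C4, N2 and C5. C4-C7 drops to a single bond. New in the product is an isopropyl group on C4, made up of C7 with its hydrogen and its two methyl groups. N2 now bears a formal positive charge and a double bond to the carbon with the amino group, while C5, left with its hydroxyl group and one hydrogen, bears a formal negative charge. Geometries from B3LYP-D3(BJ)/def2-SVP; on them electronic energies in the gas phase, barriers from the minimum at the reactant end of the path. This step's barrier is 80.1 kcal/mol at B3LYP/def2-SVP and 78.4 kcal/mol at B3LYP-D3(BJ)/def2-SVP: it moves by -1.7 kcal/mol. In its class, 38 steps computed alike, the same change comes to -1.1 kcal/mol in the median and to between -2.3 kcal/mol and +0.2 kcal/mol in eight of ten: this step lies inside that span. A median move of -1.1 kcal/mol is less than the scatter around it: the allowance counts for more than the median; take the barrier at B3LYP/def2-SVP of a next step computed alike and add the median of its class; the barrier at B3LYP-D3(BJ)/def2-SVP should lie within 1.3 kcal/mol of that: it held in eight of ten or more of these steps. If nothing is added, this step's barrier at B3LYP/def2-SVP is 1.7 kcal/mol off the one at B3LYP-D3(BJ)/def2-SVP; adding the median gives 79.0 kcal/mol and leaves 0.6 kcal/mol: within the allowance. This step is itself among the 38 steps counted.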